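`C[CH2:7][OH:5].COc1ccccc1[C:6](C(F)F)=[O:4]`

One thing changes between these two ketones: the ring on C6 carries a methoxy group in `COc1ccccc1[C:6](=[O:4])C(F)F` and a chlorine in `[O:4]=[C:6](c1ccccc1Cl)C(F)F`. Everything else stays put: the difluoromethyl group on C6, the carbonyl oxygen O4 and the ethanol partner `CCO`. For the 2-methoxyphenyl member the reaction as drawn is `C[CH2:7][OH:5].COc1ccccc1[C:6](C(F)F)=[O:4]>>C[CH:7]=[O:5].COc1ccccc1[C@H:6](C(F)F)[OH:4]`, and the 2-chlorophenyl member is drawn the same way. Ethanol gives up two hydrogens in the same step: H7 moves from C7 to C6 and H5 moves from O5 to O4, leaving `C[CH:7]=[O:5]` and the alcohol `COc1ccccc1[C@@H:6]([OH:4])C(F)F`. The new bonds are H7-C6 and H5-O4, while H7-C7 and O5-H5 break.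

The ring is bonded straight to C6, the atom that takes H7. The swapped group stands on the ring carbon next to that attachment point. That ring carbon gains and loses no bond of its own. How high is the barrier with each group? Does the hydrogen arriving at C6 sit any differently? What happens at O4, the oxygen on that same carbon? And where does the step end?

Energies come first, and unless the sentence names something else, read every energy as electronic energy at ωB97M-V/def2-TZVP on geometries from B3LYP-D3(BJ)/def2-SVP in the gas phase and every barrier as measured from the separated molecules. On the barrier, going from the 2-chlorophenyl member to the 2-methoxyphenyl member raises the barrier in electronic energy above the separated molecules at ωB97M-V/def2-TZVP//B3LYP-D3(BJ)/def2-SVP in the gas phase by 1.1 kcal/mol, from 23.5 kcal/mol to 24.6 kcal/mol.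

Now the two transition states. By bond order is meant the Wiberg bond order in the IAO basis, by charge the IAO charge, at B3LYP-D3(BJ)/def2-SVP. The transition state is central in both members.

Start at C6, where H7 arrives, and take in the atoms around it. The two members are about the same in the H7-C6 distance, the H7-C7 distance, the O5-H5 distance, the charge on H7, the charge on C7, the charge on O5, the charge on H5, the charge on C6 and the charge on O4, all at the transition state.

O4 is bonded to C6 and takes up H5. Here the calculation has an H5-O4 distance of 1.23 Å at the transition state of the 2-methoxyphenyl member, against an H5-O4 distance of 1.26 Å at the transition state of the 2-chlorophenyl member.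

How evenly do the bonds change in each member? H7-C6, H5-O4, H7-C7 and O5-H5 are about equally far along at the transition state of the 2-methoxyphenyl member. In the shift of H7, H7-C7 and H7-C6 are about equally far along at the transition state of the 2-chlorophenyl member. In the shift of H5, at the transition state of the 2-chlorophenyl member, H5-O4 and O5-H5 are about equally far along.

Then the far end of the step, with the alcohol and `CC=O` formed. The reaction energy in electronic energy between the separate, relaxed molecules of the two sides at ωB97M-V/def2-TZVP//B3LYP-D3(BJ)/def2-SVP in the gas phase for the 2-chlorophenyl member, -7.3 kcal/mol, is lower than that for the 2-methoxyphenyl member, -4.8 kcal/mol.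

For a second reading of the barrier, the barrier in electronic energy above the separated molecules at B3LYP-D3(BJ)/def2-SVP in the gas phase for the 2-methoxyphenyl member, 15.9 kcal/mol, is higher than that for the 2-chlorophenyl member, 14.0 kcal/mol.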